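`O=S(=O)(c1ccccc1)[N:3]=[N+:5]=[N-:6].C=[C:1]=[CH2:9]>>C=[C:1]1[N:3](S(=O)(=O)c2ccccc2)[N:5]=[N:6][CH2:9]1`

`CSc1ccc([N:3]=[N+:5]=[N-:6])cc1.C=[C:1]=[CH2:9]>>C=[C:1]1[N:3](c2ccc(SC)cc2)[N:5]=[N:6][CH2:9]1`

One class holds both reactions shown: taken from left to right as drawn, either one is a 1,3-dipolar cycloaddition of an azide to an alkene.

Both members have the same allene on the left-hand side, beside an azide. In the allene, C1 is the central carbon and C9 is one of the two terminal methylene carbons. In the azide, N3 is the nitrogen that bears the group, N5 is the central nitrogen and N6 is the terminal one. The right-hand side of each member is a single molecule with a five-membered ring, made up of C1, N3, N5, N6 and C9. Two bonds form in both members, N3-C1 and N6-C9, and neither of them is present on the left-hand side. N3-N5 drops to a single bond, and C1-C9 drops to a single bond. The formal charges drawn on N5 and N6 on the left-hand side are absent on the right-hand side.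

The members differ in the group on N3, an atom whose bonds change. That group is bonded to N3 on both sides of each reaction: at the end of the azide chain on the left-hand side, and on a ring atom on the right-hand side. In the phenylsulfonyl member, the sulfur atom of the group is bonded directly to N3, and it bears two oxygens and a phenyl ring. In the 4-(methylthio)phenyl member, a benzene ring is bonded to N3 through one ring carbon. The methylthio group of this member stands on the ring carbon opposite that one, three ring bonds away from it.

Lower means more negative or less positive, and a lower member is named only where the two differ by more than 1.0 kcal/mol; the same structures, those optimised at B3LYP-D3(BJ)/def2-SVP, are used at both levels; neither the kind of energy nor the medium changes: each number is an electronic reaction energy in the gas phase; right-hand side less left-hand side, taken between the separate, relaxed molecules of the two sides: that is either member's reaction energy.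

Taken at M06-2X/def2-TZVP, the reaction energy is -38.1 kcal/mol in the phenylsulfonyl member's case and -40.4 kcal/mol in the 4-(methylthio)phenyl member's, so that the 4-(methylthio)phenyl member lies 2.3 kcal/mol lower.

The phenylsulfonyl member has a reaction energy of -41.1 kcal/mol at ωB97M-V/def2-TZVP, the 4-(methylthio)phenyl member one of -43.5 kcal/mol; the difference comes to 2.4 kcal/mol, and the lower value belongs to the 4-(methylthio)phenyl member.

The 4-(methylthio)phenyl member's reaction energy less the phenylsulfonyl member's equals the energy of an exchange on paper, in which the 4-(methylthio)phenyl member's reaction runs forwards and the phenylsulfonyl member's backwards.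

The phenylsulfonyl member's reaction energy shifts by -3.0 kcal/mol between M06-2X/def2-TZVP and ωB97M-V/def2-TZVP; the 4-(methylthio)phenyl member's shifts by -3.1 kcal/mol; the difference was -2.3 kcal/mol and becomes -2.4 kcal/mol: a change of 0.1 kcal/mol.

In this class, where 837 pairs of 758 reactions are counted, 0.2 kcal/mol is the median size of a difference's change, 3.3 kcal/mol that of a reaction energy's shift; in eight pairs out of ten the change is 0.4 kcal/mol or less; of 538 pairs with a lower member at M06-2X/def2-TZVP, that member is still the lower at ωB97M-V/def2-TZVP in 514, the other one in none, and the call is too close in 24; this pair is one of the pairs counted for the class.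

In the case of one more pair from this class, the difference at ωB97M-V/def2-TZVP can be put equal to the one at M06-2X/def2-TZVP, a rule that is off by 0.4 kcal/mol or less eight times out of ten; of the 538 ranked pairs the ranking survives in 514; single reaction energies are shifted at least twice as much, 3.3 kcal/mol against 0.2 kcal/mol in the median; the accuracy of either level is not what these counts test.

For this pair the rule is off by 0.1 kcal/mol, a miss within the 0.4 kcal/mol that covers eight pairs in ten; at M06-2X/def2-TZVP as at ωB97M-V/def2-TZVP, the lower reaction energy belongs to the 4-(methylthio)phenyl member.

How often such an estimate holds was counted on some computed cases of the class; for further cases it may hold less often.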